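The bonds to be made and broken are read off the labels of `[CH:1]#[CH:5].CO[B:4](OC)[Cl:2]>>CO[B:4](OC)/[CH:1]=[CH:5]\[Cl:2]`: C1-B4 and C5-Cl2 form, and B4-Cl2 breaks. The step drawn here, read from left to right, is a haloboration of an alkyne, boron and the halogen adding to one side over four centres. The alkyne `[CH:1]#[CH:5]` is ethyne, with C1 and C5 joined by a triple bond and one hydrogen on each carbon. The boron partner `CO[B:4]([Cl:2])OC` has three substituents on B4: Cl2 and two methoxy groups, each attached through its oxygen. In the product `CO[B:4](/[CH:1]=[CH:5]\[Cl:2])OC`, C1 bears B4 and one hydrogen, while C5 bears Cl2 and one hydrogen. C1-C5 is drawn as a double bond there, and B4 and Cl2 stand cis across it. Boron is three-coordinate on both sides of the arrow, with C1 taking the place of Cl2 at B4. A solvent model enters by single points alone, on the geometries optimised in the gas phase; the level is B3LYP-D3(BJ)/def2-SVP throughout, and the kind of energy is electronic; the zero of every barrier is the separated molecules. The barrier of this step is 29.0 kcal/mol in the gas phase, 27.8 kcal/mol in a conductor-like polarizable continuum model of acetonitrile, a shift of -1.2 kcal/mol with the change of medium. Taking the 56 counted steps of the class together, this change of medium moves the barrier by -3.3 kcal/mol in the median; -5.6 kcal/mol to -1.0 kcal/mol covers eight of ten steps; this step belongs to those counted and lies within that span. For a further step that belongs to this class, the estimate of the barrier in the conductor-like model of acetonitrile is the value in the gas phase less 3.3 kcal/mol; that estimate has a margin of 2.3 kcal/mol (so far does the span reach from its median); such a margin leaves the continuum model's own error aside; more than half of the median shift is margin here (2.3 kcal/mol of 3.3 kcal/mol): the direction carries to a further step, the size much less so. Carried out on this step, the rule gives 29.0 kcal/mol less 3.3 kcal/mol, that is 25.7 kcal/mol, and the calculation in the conductor-like model of acetonitrile has 27.8 kcal/mol; the two lie 2.1 kcal/mol apart, inside the margin; with nothing taken off the gap would be 1.2 kcal/mol: on this step the rule does worse than leaving the barrier as it is.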